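In `C[c:8]1[n:5][n:4](-c2cccc(-c3ccco3)c2)[c:6](=O)[o:9]1>>C[C:8]#[N+:5][N-:4]c1cccc(-c2ccco2)c1.O=[C:6]=[O:9]`, a methyl group sits on C8, an aryl group sits on N4, and an exocyclic oxygen sits on C6, joined to it by a double bond. The aryl group is a phenyl ring that carries a furan ring at the position meta to N4, attached through the furan carbon next to the furan oxygen. N5 bears no substituent and links C8 to N4, while O9 links C6 to C8. These five atoms make up a five-membered ring with two adjacent nitrogens and one oxygen. C6 is bonded to three heteroatoms: N4, O9 and the exocyclic oxygen.

Reading across the arrow, C6, O9 and the exocyclic oxygen leave as carbon dioxide, a separate molecule. To free it, two ring bonds must break: C8-O9 and N4-C6. These two bonds share no atom: C6-O9 joins them on one side of the ring, and the C8-N5-N4 stretch joins them on the other. What remains is an open chain of three atoms, a nitrile imine. In it, C8 keeps the methyl group and is tied to N5 by a triple bond, N5 bears a formal plus charge, and N4 keeps the aryl group and bears a formal minus charge. The phenyl ring, the furan ring and the methyl group hold no bond that changes. The only ring lost in the step is the five-membered one, and the fragment and carbon dioxide are each neutral overall as drawn. How high does the saddle point between the ring and the two fragments stand?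

No structure was relaxed in a solvent: each number there rests on single points at the gas-phase geometries and is set against the gas phase; energies are electronic, at B3LYP-D3(BJ)/def2-SVP, the barrier counted from the minimum at the reactant end of the path; 0.5 kcal/mol or less counts as about the same. For the loss of carbon dioxide from the ring, the calculation finds a barrier of 54.1 kcal/mol in the gas phase. The saddle point connects the ring at one end of the path with the pair of fragments at the other. The conductor-like model lowers the barrier by 4.4 kcal/mol in acetonitrile and lowers it by 2.3 kcal/mol in toluene. SMD lowers the barrier by 4.2 kcal/mol in acetonitrile and lowers it by 2.1 kcal/mol in toluene. The conductor-like model and SMD lie within 0.5 kcal/mol of each other in the barrier, for each solvent. The charges are IAO charges. The labelled atoms are the five ring atoms of the reactant as drawn, C8, N5, N4, C6 and O9, and at them C8-O9 and N4-C6 break, C8-N5 rises to a triple bond and C6-O9 rises to a double bond. The labelled atoms bear about as much charge, whatever its sign, at the transition state as at the reactant end of the path. In every 100 steps computed alike whose labelled atoms bear about as much charge, signs aside, at the transition state, acetonitrile in the conductor-like model lowers the barrier in 46, raises it in 18 and leaves it about the same in 36: this step belongs to the 46 with the lower barrier; in SMD acetonitrile lowers this step's barrier.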